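`O=[N+]([O-])c1cccc(-c2cc[c:7]([N+:6]#[C-:2])cc2)c1`

Notes to self, a biphenyl with an isocyano group. At the reacting atoms: C7 is a ring carbon, it carries N6, and N6 carries C2. The reaction as drawn: `O=[N+]([O-])c1cccc(-c2cc[c:7]([N+:6]#[C-:2])cc2)c1>>O=[N+]([O-])c1cccc(-c2cc[c:7]([C:2]#[N:6])cc2)c1`. As drawn, from left to right, this step is a rearrangement of an isocyanide to a nitrile.

The reactant is a biphenyl with two substituents, one on each six-membered ring. On the ring that holds C7, the isocyano group is the only substituent. C7 is singly bonded to N6, N6 is triple-bonded to C2, and C2 is the terminal atom, with no hydrogen on it. As drawn, N6 has a formal plus charge and C2 a formal minus charge. N6 has two neighbours, C7 and C2, and C2 has one. C7 stands para to the ring carbon of the bond that joins the two rings. The two ring carbons ortho to C7 each bear a hydrogen, and so do the two carbons next to them.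

The second ring holds a nitro group, meta to the bond between the rings. None of the atoms of that ring or of the nitro group is bonded to C7, N6 or C2.

Two bonds change. C7-N6 breaks and C7-C2 forms. C7 keeps its two ring neighbours, and N6 and C2 are joined by a triple bond on both sides of the arrow. Both rings, the bond between them and the nitro group are drawn identically on both sides, and reactant and product are isomers.

New in the product is the C7-C2 bond: C2 now bears C7 and N6, N6 is the terminal atom, and a cyano group stands on C7, with C2 and N6 both formally neutral.

B3LYP-D3(BJ)/def2-SVP for energies, geometries and harmonic frequencies alike, an ideal gas at 298.15 K and 1 atm; in this class one molecule passes through the saddle point, and barriers count from the reactant at its lowest located minimum. A Gibbs free energy of activation adds to the electronic barrier the changes in zero-point energy, thermal enthalpy and, times minus the temperature, entropy. 42.1 kcal/mol in electronic energy, 40.7 kcal/mol in free energy: a correction of -1.4 kcal/mol. 192 reactions counted for the class: a median correction of -1.5 kcal/mol, four in five between -1.9 kcal/mol and -1.3 kcal/mol; here it lies inside that range. What to try on a further reaction of the class: take off 1.5 kcal/mol, allow a margin of 0.4 kcal/mol; at least four cases in five stayed inside that. 42.1 kcal/mol less 1.5 kcal/mol leaves 40.6 kcal/mol; computed: 40.7 kcal/mol; the gap, 0.1 kcal/mol, lies inside the margin.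

How often such an estimate holds was counted on some computed cases of the class; for further cases it may hold less often.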